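`C[C:2](=O)[O:8]/[CH:6]=[N:3]/c1ccoc1`

N3-C2 forms and O8-C2 breaks in the reaction `C[C:2](=O)[O:8]/[CH:6]=[N:3]/c1ccoc1>>C[C:2](=O)[N:3](c1ccoc1)[CH:6]=[O:8]`. As drawn, from left to right, this step is a Mumm rearrangement. On the left stands an open-chain molecule carrying a furan ring. C2 is the carbonyl carbon of an acetyl group: it carries a methyl group and a doubly bonded oxygen, and its third bond runs to O8. O8 links C2 to C6, a carbon that carries one hydrogen. C6 is joined by a double bond to N3, and N3 carries the furan ring. The furan is a five-membered ring of four carbons and one oxygen. Its point of attachment is a ring carbon with no bond to the ring oxygen. On this side N3 has two neighbours, C6 and that ring carbon. On the right stands a molecule in which N3 has three neighbours: C2, C6 and the same ring carbon. C2 passes from O8 to N3. O8 now has C6 as its one partner, and C6-O8 rises to a double bond. C6-N3 drops to a single bond. With its hydrogen, C6 is now a formyl group on N3, beside the acetyl group. Reaction energies are differences between the reactant and the product, each at its lowest located minimum; one set of geometries, optimised at B3LYP-D3(BJ)/def2-SVP, serves both levels; the energies are electronic, in the gas phase. This step's reaction energy reads -16.8 kcal/mol at B3LYP-D3(BJ)/def2-SVP and -16.6 kcal/mol at ωB97M-V/def2-TZVP: the reaction energy shifts by +0.2 kcal/mol. Among the 147 steps counted for this class, the same change of level shifts the reaction energy by +2.3 kcal/mol in the median, by +1.5 kcal/mol to +3.1 kcal/mol in eight of ten; this step, one of those counted, lies under that span. For a further step of this class, the estimate of the reaction energy at ωB97M-V/def2-TZVP is the value at B3LYP-D3(BJ)/def2-SVP plus 2.3 kcal/mol, with a margin of 0.8 kcal/mol, as far as that span reaches from the median; such a margin covers the move from one level to the other and says nothing of the error left at the second. Applied to this step, the rule turns -16.8 kcal/mol into -14.5 kcal/mol (plus 2.3 kcal/mol); the calculation at ωB97M-V/def2-TZVP has -16.6 kcal/mol, a gap of 2.1 kcal/mol, outside the margin.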